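The fluoro member is drawn as `C[C:6]1=[C:7](F)[CH2:1][C:5](=[O:8])[CH2:2]1>>C[C:6]([C:7](F)=[CH2:1])=[CH2:2].[C-:5]#[O+:8]`, the oxazol-2-yl member as `C[C:6]1=[C:7](c2ncco2)[CH2:1][C:5](=[O:8])[CH2:2]1>>C[C:6]([C:7](c1ncco1)=[CH2:1])=[CH2:2].[C-:5]#[O+:8]`. Taken from left to right as drawn, the one reaction is a cheletropic loss of carbon monoxide from a cyclic ketone to a diene and so is the other.

Both members have the same five-membered ring on the left-hand side, made up of C1, C5, C2, C6 and C7, with a methyl group on C6. This single molecule has its carbonyl carbon C5, double-bonded to O8, between the methylene carbons C1 and C2, and its ring double bond between C6 and C7. The right-hand side holds two molecules, an open-chain diene and carbon monoxide. C1-C5 and C2-C5 break, so the ring is gone and O8 is the sole neighbour of C5. C1-C7 rises to a double bond, and so does C6-C2, with C1 and C2 as the methylene ends of the diene. C7-C6 drops to a single bond. C5-O8 rises to a triple bond, drawn with a negative formal charge on C5 and a positive one on O8. The one group changed stands on C7: fluorine in the fluoro member, and in the oxazol-2-yl member an oxazole ring bound through its carbon between nitrogen and oxygen. On both sides, this group sits on an atom whose bonds change. C7 is a ring atom next to C1 on the left-hand side and an inner diene carbon on the right-hand side.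

Structures are not part of the comparison: reactants and products are the gas-phase ones in both media; reaction energies are ranked with their signs, the more negative being the lower, and not ranked at 1.0 kcal/mol or less apart; the four reaction energies are electronic energies, computed at B3LYP-D3(BJ)/def2-SVP; a reaction energy is, for both members, the difference between the separate, relaxed molecules of the two sides, left-hand side subtracted from right-hand side. In the gas phase, 28.2 kcal/mol is computed as the reaction energy of the fluoro member, 35.8 kcal/mol as that of the oxazol-2-yl member: a difference of 7.6 kcal/mol, and the fluoro member lies lower. Taken in a conductor-like polarizable continuum model of toluene, the reaction energy is 29.4 kcal/mol in the fluoro member's case and 37.2 kcal/mol in the oxazol-2-yl member's: the fluoro member is lower in reaction energy by 7.8 kcal/mol. Subtracting the fluoro member's reaction energy from the oxazol-2-yl member's gives the energy of a formal exchange: the oxazol-2-yl member's reaction forwards, the fluoro member's backwards. Between the gas phase and the conductor-like model of toluene the shifts in reaction energy are +1.2 kcal/mol for the fluoro member, +1.4 kcal/mol for the oxazol-2-yl member; the difference was +7.6 kcal/mol and becomes +7.8 kcal/mol: a change of 0.2 kcal/mol. The count for this class covers 320 pairs built from 264 reactions: 0.2 kcal/mol is the median size of a difference's change, 1.3 kcal/mol that of a reaction energy's shift; in eight pairs out of ten the change is 0.4 kcal/mol or less; a lower member is named in the gas phase in 192 pairs; in the conductor-like model of toluene that member stays lower in 178, gives way in none, and the call is too close in 14; that count includes this pair. On a further pair from this class, the difference in the gas phase serves as the estimate in the conductor-like model of toluene, to within 0.4 kcal/mol eight times out of ten; in 178 of the 192 ranked pairs the lower member stays the same; the 0.2 kcal/mol of a difference compares with 1.3 kcal/mol for a reaction energy on its own: at least double; what is measured is the change of medium, not the error of the continuum model. For this pair the rule is off by 0.2 kcal/mol, a miss within the 0.4 kcal/mol that covers eight pairs in ten; the fluoro member stays the lower member, in the gas phase and in the conductor-like model of toluene.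

How often such an estimate holds was counted on some computed cases of the class; for further cases it may hold less often.

With the geometries unchanged, a better level, ωB97M-V/def2-TZVP, gives gas-phase reaction energies of +23.1 kcal/mol for the fluoro member and +29.1 kcal/mol for the oxazol-2-yl member.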